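`C[S@@:9](=[O:1])[S:6][CH:2](c1cccnc1)c1cccnc1`

Two pyridine rings and one hydrogen, H2, sit on C2, and a methyl group and an oxygen, O1, sit on S9; here is the reaction as drawn: `C[S@@:9](=[O:1])[S:6][CH:2](c1cccnc1)c1cccnc1>>C[S:9][OH:1].c1cncc([C:2](c2cccnc2)=[S:6])c1`. The step drawn here, read from left to right, is a syn elimination of a thiosulfinate over five centres, giving a thiocarbonyl compound and a sulfenic acid.

What exactly is the reactant? It is `C[S@@:9](=[O:1])[S:6][CH:2](c1cccnc1)c1cccnc1`, and S9 is its stereocentre as drawn, with the methyl group, a double bond to O1, a single bond to S6 and a lone pair. S6 has two neighbours, S9 and C2. O1 has one neighbour, S9. The two rings on C2 are drawn alike, each joined through the ring carbon next but one to the ring nitrogen.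

What comes out? Two molecules: the sulfenic acid `CSO` and the thiocarbonyl compound `S=C(c1cccnc1)c1cccnc1`.

Which bonds change? H2 passes from C2 to O1: H2-C2 breaks and H2-O1 forms. S6-S9 breaks as well, and this is the bond that parts the reactant into two molecules. C2-S6 rises to a double bond, the one you see in the thiocarbonyl compound. S9-O1 drops to a single bond, the one you see in the sulfenic acid, where O1 now carries the former H2.

And the shape of the transition state? At the saddle point, H2, O1, S9, S6 and C2 form a ring of five atoms.

The geometries are those optimised in the gas phase, and a solvent model enters by single-point energies on them; the zero of every barrier is the reactant at its lowest located minimum; one level serves throughout, B3LYP-D3(BJ)/def2-SVP, and the energies are electronic. For this step the calculation gives a barrier of 12.6 kcal/mol in the gas phase and of 13.1 kcal/mol in a conductor-like polarizable continuum model of toluene; that makes a shift of +0.5 kcal/mol. With 96 steps of this class counted, the shifts centre on a median of +0.5 kcal/mol, with eight of ten inside +0.1 kcal/mol to +0.8 kcal/mol; this step does not belong to those counted and lies within that span. With a further step of the class in view, the barrier in the conductor-like model of toluene is estimated as the one in the gas phase plus 0.5 kcal/mol, in most cases within 0.4 kcal/mol, the farthest that the span runs from its median; no error of a continuum model is in that margin, only the spread of the shift; with 0.4 kcal/mol of margin on 0.5 kcal/mol, eight cases of ten share the sign of the shift, while its size runs from +0.1 kcal/mol to +0.8 kcal/mol: which way is settled, how far is not. Put to this step, the rule gives 12.6 kcal/mol plus 0.5 kcal/mol, or 13.1 kcal/mol: to the tenth the barrier computed in the conductor-like model of toluene; the barrier in the gas phase, left as it is, lies 0.5 kcal/mol from the value computed in the conductor-like model of toluene.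

How often such an estimate holds was counted on some computed cases of the class; for further cases it may hold less often.

Oxidised sulfur needs a larger basis than def2-SVP. With the geometries unchanged, a better level, ωB97M-V/def2-TZVP, gives this step a gas-phase barrier of 23.8 kcal/mol.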